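Notes to self on the ketimine coupling. What the forecaster could see: the two drawn reactants, the drawn product, the list of changing bonds, the level and the medium. What it could not see: any energy, any length, any bond order from the calculation.

The structures, read plainly. Both reactants are the same molecule, `CC(C)=N`, labelled once as `C[C:6](C)=[NH:2]` and once as `C[C:3](=[NH:5])[CH3:9]`. The product is a single molecule, `C[C:6](C)([NH:2][CH3:9])/[NH+:5]=[C-:3]/C`. Set side by side, the pictures say this: C9-C3 breaks, C9-N2 forms, N5-C6 forms. C6-N2 is drawn double in the reactant and drops to a single bond in the product. The reacting atoms C9, C3, N5, C6 and N2 make a ring of five atoms at the saddle point. In the product C3 carries a formal negative charge and N5 a formal positive one.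

Now the forecast. The forecaster reasoned that a saturated methyl group handed from carbon to nitrogen would have nothing to stabilise it. It pictured the methyl carbon bridging its two partners in a nearly five-coordinate arrangement, which it judged to be intrinsically costly. The forecaster thought the charge-separated product would get no help in the gas phase, so it expected the product to lie high above the reactants. The forecaster concluded that the saddle point should look like the product and should therefore be late. The barrier was expected to be beyond anything thermally reachable. For the geometry, the forecaster argued that both partial bonds to the bridging methyl would be long. It reasoned that the breaking bond should be stretched beyond the forming one, since the step was expected to be late.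

Next, the geometry of the saddle point. The calculation gives 2.07 Å for C9-N2 and 1.62 Å for N5-C6 and 2.13 Å for C9-C3 at the transition state. A word on definitions before going on: bond orders are Wiberg bond orders in the IAO basis and charges are IAO charges, at B3LYP-D3(BJ)/def2-SVP on the data set's geometries. The calculation puts a C9-N2 bond order of 0.52 at the transition state beside a C9-C3 bond order of 0.46. For the other new bond it gives an N5-C6 bond order of 0.71, and for the former double bond a C6-N2 bond order of 1.22. On how far each has come: C9-N2 has made 51% of its change in bond order, and C9-C3 has made 55% of its change in bond order. For the remaining bond, N5-C6 has made 78% of its change in bond order. Averaged, the three forming and breaking bonds have made 62% of their change in bond order on average. On the methyl carbon's two bonds: at the transition state, C9-C3 and C9-N2 are about equally far along. The calculation also gives a synchronicity of 0.86 at the transition state. The charges it finds are -0.33 e on C9 at the transition state, -0.54 e on N2 and 0.02 e on C3.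

Then the energies, with the convention written down so I do not forget it: barriers are counted from the separate reactants, each as the data set optimised it on its own; unless something else is named they are given in electronic energy, in the gas phase, at B3LYP-D3/TZVP. The RGD1 data set gives the energies, at B3LYP-D3/TZVP; ours, on the set's geometries, are the bond orders and charges, at B3LYP-D3(BJ)/def2-SVP; the set assigned the saddle point to this reaction with a trained classifier, and it reports no path followed from it at a DFT level. The calculation gives a barrier of 98.2 kcal/mol in electronic energy at B3LYP-D3/TZVP in the gas phase (above the separate reactants, each as the data set optimised it on its own). For the two sides it gives a reaction energy in electronic energy at B3LYP-D3/TZVP in the gas phase (between the molecules of the two sides, each as the data set optimised it on its own) that comes to 32.2 kcal/mol. The way back has a 65.9 kcal/mol reverse barrier in electronic energy at B3LYP-D3/TZVP in the gas phase (above the product as the data set optimised it on its own).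

Verdicts, item by item. On the barrier: the blind forecast of 68.0 kcal/mol for the barrier in electronic energy at B3LYP-D3/TZVP in the gas phase (above the separate reactants, each as the data set optimised it on its own) was 30.2 kcal/mol too low. On the position of the saddle point: the blind forecast that the transition state would be late holds: this is a late transition state. On the forming bond to the methyl carbon: the blind forecast of 2.05 Å for C9-N2 at the transition state was 0.02 Å too short, which counts as a hit. On the breaking bond: the forecast of 2.15 Å for C9-C3 was 0.02 Å too long, which counts as a hit.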